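Start from the drawn reactant, `[CH2:10]=[CH:5][CH2:13][O:4][c:3]1[cH:7][cH:1][c:8](-c2c(F)c(F)c(F)c(F)c2F)[cH:2][cH:9]1`. The allyl group sits on O4, and O4 sits on ring carbon C3. The ring neighbours of C3 are C7 and C9, each carrying one hydrogen, and the pentafluorophenyl group stands on C8, para to C3. In the drawn product, `[CH2:13]=[CH:5][CH2:10][C@@H:7]1[CH:1]=[C:8](c2c(F)c(F)c(F)c(F)c2F)[CH:2]=[CH:9][C:3]1=[O:4]`, the allyl group is attached through its terminal carbon C10 to C7, which still carries a hydrogen, and C3 is double-bonded to O4. So C7-C10 forms and O4-C13 breaks. C3-O4 rises to a double bond, C13-C5 rises to a double bond, and C5-C10 drops to a single bond. Inside the ring, C7-C3 drops to a single bond, C7-C1 drops to a single bond, C1-C8 rises to a double bond and C2-C9 rises to a double bond.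

The saddle point and the minima on both sides were optimised at B3LYP-D3(BJ)/def2-SVP in the gas phase. At the saddle point, six of the labelled atoms form a chair-shaped ring, and a bond that changes lies outside it. The three other levels are single points on those structures. How high is the barrier of this step? How far does the number differ from level to level? Unless something else is named, an energy here is an electronic energy at B3LYP-D3(BJ)/def2-SVP in the gas phase, and a barrier is counted from the reactant at its lowest located minimum.

Take the levels one at a time. The first keeps the basis set of the geometry's own level, and here set against B3LYP-D3(BJ)/def2-SVP, B3LYP/def2-SVP//B3LYP-D3(BJ)/def2-SVP raises the barrier, counted from the reactant at its lowest located minimum, by 3.3 kcal/mol, both in electronic energy in the gas phase. The second swaps the basis set, and here set against B3LYP-D3(BJ)/def2-SVP, B3LYP-D3(BJ)/6-31G(d)//B3LYP-D3(BJ)/def2-SVP lowers the barrier, counted from the reactant at its lowest located minimum, by 2.0 kcal/mol, both in electronic energy in the gas phase. The third has another functional and another basis set, and here set against B3LYP-D3(BJ)/def2-SVP, M06-2X/def2-TZVP//B3LYP-D3(BJ)/def2-SVP raises the barrier, counted from the reactant at its lowest located minimum, by 7.3 kcal/mol, both in electronic energy in the gas phase.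

And the barriers themselves? Keeping the structures of the saddle point and of the minima on both sides as B3LYP-D3(BJ)/def2-SVP gave them, the barrier in electronic energy above the reactant at its lowest located minimum in the gas phase is 35.1 kcal/mol at B3LYP-D3(BJ)/def2-SVP, 38.4 kcal/mol at B3LYP/def2-SVP, 33.1 kcal/mol at B3LYP-D3(BJ)/6-31G(d) and 42.5 kcal/mol at M06-2X/def2-TZVP.

The reaction energies come in the same order of levels. The geometry's own level gives a reaction energy in electronic energy between the separate, relaxed molecules of the two sides at B3LYP-D3(BJ)/def2-SVP in the gas phase that comes to 11.7 kcal/mol. Next stands a reaction energy in electronic energy between the separate, relaxed molecules of the two sides at B3LYP/def2-SVP//B3LYP-D3(BJ)/def2-SVP in the gas phase that comes to 13.7 kcal/mol. Then comes a reaction energy in electronic energy between the separate, relaxed molecules of the two sides at B3LYP-D3(BJ)/6-31G(d)//B3LYP-D3(BJ)/def2-SVP in the gas phase that comes to 10.6 kcal/mol. The remaining level gives a reaction energy in electronic energy between the separate, relaxed molecules of the two sides at M06-2X/def2-TZVP//B3LYP-D3(BJ)/def2-SVP in the gas phase that comes to 13.9 kcal/mol.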